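`FC(F)(F)/[CH:3]=[CH:5]/[CH:1]=[CH2:8].Fc1cccc(C[CH:2]=[O:4])c1`

The ring to keep in view is the one the reacting atoms form at the saddle point, six atoms in all, C3, C5, C1, C8, O4 and C2, in `FC(F)(F)/[CH:3]=[CH:5]/[CH:1]=[CH2:8].Fc1cccc(C[CH:2]=[O:4])c1>>Fc1cccc(C[C@H:2]2[C@H:3](C(F)(F)F)[CH:5]=[CH:1][CH2:8][O:4]2)c1`. As drawn, from left to right, this step is a hetero-Diels-Alder reaction of a diene with a heterodienophile.

Reading the drawing, for later me: the open chain carries the trifluoromethyl group on C3, has double bonds at C3-C5 and C1-C8, and stops at a methylene end, C8. The other partner is an aldehyde. Its carbon-oxygen double bond is C2-O4, and C2 bears a methylene linked to a fluorinated benzene ring. Two bonds form: C3-C2 and C8-O4. C2-O4 drops to a single bond, C3-C5 drops to a single bond, C1-C8 drops to a single bond, and C5-C1 rises to a double bond. The product is a six-membered ring holding one oxygen, with the trifluoromethyl group on C3. The saddle point in hand is exo.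

The saddle point and the minima on both sides were optimised at B3LYP-D3(BJ)/def2-SVP, the geometry's own level. The other two levels are single points on those geometries. Open questions for this one saddle point: what does each change of level do to the barrier, and how high is the barrier at each level? Here the level is B3LYP-D3(BJ)/def2-SVP in the gas phase, energies are told in electronic energy and a barrier is measured from the separated molecules, save where something else is named.

Start with the level that differs from the geometry's own level in basis set alone. With B3LYP-D3(BJ)/def2-SVP as the reference, B3LYP-D3(BJ)/6-31G(d)//B3LYP-D3(BJ)/def2-SVP moves the barrier, counted from the separated molecules, by no more than 0.8 kcal/mol, in electronic energy in the gas phase: the two values count as about the same. The remaining level has another functional and another basis set. With B3LYP-D3(BJ)/def2-SVP as the reference, ωB97X-D/6-311+G(d,p)//B3LYP-D3(BJ)/def2-SVP gives a barrier, counted from the separated molecules, that is 7.4 kcal/mol higher, in electronic energy in the gas phase.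

Now the barriers themselves, with the geometry's own level at the head of the same sequence. The barrier in electronic energy above the separated molecules in the gas phase, always with the saddle point and the minima on both sides as optimised at B3LYP-D3(BJ)/def2-SVP, comes to 16.5 kcal/mol at B3LYP-D3(BJ)/def2-SVP, 15.7 kcal/mol at B3LYP-D3(BJ)/6-31G(d) and 23.9 kcal/mol at ωB97X-D/6-311+G(d,p).

Last question: what energy separates the two sides of the drawn reaction? Taking the levels in the same sequence, the calculation has a reaction energy of -30.1 kcal/mol at B3LYP-D3(BJ)/def2-SVP in the gas phase, in electronic energy, between the separate, relaxed molecules of the two sides. Beside that entry stands a reaction energy of -29.5 kcal/mol at B3LYP-D3(BJ)/6-31G(d)//B3LYP-D3(BJ)/def2-SVP in the gas phase, in electronic energy, between the separate, relaxed molecules of the two sides. The third entry is a reaction energy of -28.4 kcal/mol at ωB97X-D/6-311+G(d,p)//B3LYP-D3(BJ)/def2-SVP in the gas phase, in electronic energy, between the separate, relaxed molecules of the two sides.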